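`CCCCN(CC)c1cc(C)[n:2][c:7]2c1n(CC)[n:5][c:1]2-[c:6]1[c:3]([Cl:8])cc(Cl)c[cH:4]1`

A: Which groups flank the bond C1-C6 in `CCCCN(CC)c1cc(C)[n:2][c:7]2c1n(CC)[n:5][c:1]2-[c:6]1[c:3]([Cl:8])cc(Cl)c[cH:4]1`?

B: Around C1-C6, C3 bears a chlorine, C4 bears a hydrogen, C7 belongs to a fused ring and N5 is bare.

A: Behind C1 I read a pyrazole ring fused to a pyridine ring. That fused pair carries a methyl group on the carbon beside N2, an ethyl group on the ring nitrogen bonded to N5, and, on the pyridine ring, an amino nitrogen with a butyl arm and an ethyl arm. At the far end of the bond lies a benzene ring, with a further chlorine on the carbon opposite C6. Where do the geometries we are about to read come from?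

B: A neural network potential named OrbMol v2 yielded the structures and energies.

A: The benzene ring turns against the fused pair, with C1-C6 as the pivot. Every bond stays intact, and start and finish are drawn alike.

B: The step is a biaryl-type turn through the plane.

A: Which atoms must meet each other on the way through?

B: In the flat form C7 lines up with C4, and N5 with C3. N2 is bonded to C7, and H4 rides on C4, and those atoms share one edge. N5 and Cl8 share the other.

A: How far does the ring turn, from the outset to the finish?

B: The twist about C1-C6 passes from about 40° through 1° at the top to about 45°. At the top the dihedral angle C7-C1-C6-C3 comes to 179°.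

A: How tight do those edges get at the top?

B: On the edge where C7 faces C4, the closest contact at the top is N2···H4 at 2.19 Å. Where N5 passes C3, N5···Cl8 closes to 2.91 Å at the top.

A: Does the pivot bond stretch along the way, and does the ring angle at C6 bend open?

B: At the top C1-C6 reads 1.48 Å; it is 1.47 Å at the outset and 1.47 Å at the finish. The angle C1-C6-C4 is 118° at all three points.

A: What stands behind the energies of this method?

B: The potential aims to copy ωB97M-V with def2-TZVPD.

A: Then read me the energies, and tell me where they are counted from.

B: Values are gas-phase electronic energy, measured from the starting minimum. The path crosses a saddle point 1.4 kcal/mol above the start. The barrier belongs to one initial conformer.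

A: Where does the path end?

B: The end lies at 0.0 kcal/mol against the start, which counts as level.

A: Does this cover every way round the bond?

B: Only this passage was computed, not the one that brings C7 past C3.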